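`O=[C:5]=[CH:1]Cl.Fc1cc(F)cc([CH:9]=[O:3])c1>>O=[C:5]1[C@@H:1](Cl)[C@@H:9](c2cc(F)cc(F)c2)[O:3]1`

`O=[C:5]=[CH:1]Cl.C1COC([CH:9]=[O:3])O1>>O=[C:5]1[C@H:1](Cl)[C@H:9](C2OCCO2)[O:3]1`

The pair shown is made of two reactions of a single class: from left to right as drawn, a [2+2] cycloaddition of a ketene with a carbonyl compound to a beta-lactone each time.

Both reactions start from the same ketene, with chlorine and hydrogen on C1 and the ketene oxygen on C5. Its partner on the left-hand side is an aldehyde each time, with C9 doubly bonded to O3. The right-hand side of each reaction holds one molecule, a beta-lactone. That product is built on a four-membered ring. Its ring has two bonds that the left-hand side lacks: C1-C9 and C5-O3. No bond is lost outright; C1-C5 drops to a single bond and C9-O3 drops to a single bond.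

The one group that changes is the one on C9. The 3,5-difluorophenyl member carries a benzene ring with two fluorines there. The 1,3-dioxolan-2-yl member carries a five-membered ring holding two oxygens. In each member the group is bonded directly to C9: the aldehyde carbon on the left-hand side, the ring carbon between O3 and C1 on the right-hand side. It therefore sits on an atom whose bonds change. The two fluorines stand two ring carbons away from the carbon bonded to C9, and the two oxygens of the other group are both bonded to the carbon attached to C9.

A difference of 1.0 kcal/mol or less is too close to call; above that, the lower reaction energy is the more negative or less positive one; at neither level is a structure relaxed again: reactants and products stand as optimised at B3LYP-D3(BJ)/def2-SVP; gas phase and electronic energy are common to the four reaction energies; one definition serves both members: right-hand side less left-hand side, taken between the separate, relaxed molecules of the two sides.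

The 3,5-difluorophenyl member's reaction energy at B3LYP-D3(BJ)/def2-SVP amounts to -33.3 kcal/mol, the 1,3-dioxolan-2-yl member's to -42.1 kcal/mol: the 1,3-dioxolan-2-yl member is lower in reaction energy by 8.8 kcal/mol.

At ωB97M-V/def2-TZVP the 3,5-difluorophenyl member shows a reaction energy of -34.8 kcal/mol, the 1,3-dioxolan-2-yl member one of -41.7 kcal/mol, so that the 1,3-dioxolan-2-yl member lies 6.9 kcal/mol lower.

On paper, the 1,3-dioxolan-2-yl member's reaction forwards and the 3,5-difluorophenyl member's backwards add up to an exchange, whose energy is the 1,3-dioxolan-2-yl member's reaction energy less the 3,5-difluorophenyl member's.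

The shifts from B3LYP-D3(BJ)/def2-SVP to ωB97M-V/def2-TZVP are -1.5 kcal/mol (the 3,5-difluorophenyl member) and +0.4 kcal/mol (the 1,3-dioxolan-2-yl member); the difference reads -8.8 kcal/mol at B3LYP-D3(BJ)/def2-SVP and -6.9 kcal/mol at ωB97M-V/def2-TZVP and so changes by 1.9 kcal/mol.

In this class, where 461 pairs of 357 reactions are counted, signs aside, the median is 0.8 kcal/mol for a reaction energy's shift and 0.4 kcal/mol for a difference's change, and 0.9 kcal/mol bounds the change in eight pairs out of ten; ranking is possible at B3LYP-D3(BJ)/def2-SVP for 393 pairs: at ωB97M-V/def2-TZVP the ranking comes out the same in 382, opposite in none, too close to call in 11; that count includes this pair.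

On a further pair from this class, no correction is applied: the difference at B3LYP-D3(BJ)/def2-SVP is taken over at ωB97M-V/def2-TZVP, and eight times out of ten that misses by 0.9 kcal/mol or less; the ranking is kept in 382 of 393 ranked pairs; single reaction energies are shifted at least twice as much, 0.8 kcal/mol against 0.4 kcal/mol in the median; the 0.9 kcal/mol reflects how the differences scatter, not how accurate either level is.

Carried over unchanged, this pair's difference would be off by 1.9 kcal/mol, outside the 0.9 kcal/mol allowed; and the 1,3-dioxolan-2-yl member keeps the lower reaction energy from B3LYP-D3(BJ)/def2-SVP to ωB97M-V/def2-TZVP.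

How often such an estimate holds was counted on some computed cases of the class; for further cases it may hold less often.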